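Shown `COC(OC)/[CH:5]=[CH:6]/[CH2:4][B:2](C)C>>COC(OC)[C@@H:5]([CH:6]=[CH2:4])[B:2](C)C`, the forecaster thought at once of the boron atom and its empty p orbital.

As drawn, from left to right, this step is a 1,3-borotropic shift of an allylboron compound.

As drawn, B2 is bonded to the methylene end C4 and carries two methyl groups, while C5 bears the carbon with the two methoxy groups. B2-C5 forms and B2-C4 breaks; C6-C5 drops to a single bond and C4-C6 rises to a double bond.

The forecaster pictured the empty orbital overlapping the pi system in one compact cyclic arrangement. It reasoned that both carbon-boron bonds would be partly made and partly broken at the same moment. The two small methyl groups should leave the way to C5 open. They should also keep boron acidic enough for a ready shift. The forecaster argued that boron on the more substituted C5 would be less stable than boron on C4, so the product should lie somewhat above the reactant. It expected B2-C5 to be a bit longer than B2-C4 in a nearly symmetric geometry, and it guessed a figure for each length. It concluded that the transition state should be central. The forecaster also guessed a figure for the barrier.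

That leaves four things to check: two lengths, the position of the transition state and the height of the barrier. Before any of them, does one saddle point link the two ends at all? The optimised structure has a single imaginary frequency of 204i cm-1, and the path runs in one stage.

Take the forming bond. What is its finished length? The product side supplies the yardstick, with B2-C5 measuring 1.60 Å at the product end of the path. Then comes B2-C5 measuring 1.79 Å at the transition state. The forecast of 2.25 Å for B2-C5 came out 0.46 Å too long.

The breaking bond faces the same two questions. Its starting point is B2-C4 measuring 1.59 Å at the reactant end of the path. Against that stands B2-C4 measuring 1.86 Å at the transition state. The forecast of 2.12 Å for B2-C4 came out 0.26 Å too long. Which of the two is the longer at the saddle point? B2-C4 at the transition state, 1.86 Å, is longer than B2-C5, 1.79 Å. The guess that B2-C5 would be the longer of the two did not hold.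

Lengths alone leave open how far each bond has come, and for that a scale has to be fixed. Here bond orders are Wiberg bond orders in the IAO basis and charges are IAO charges, at B3LYP-D3(BJ)/def2-SVP. The calculation finds a B2-C5 bond order of 0.60 at the transition state and a B2-C4 bond order of 0.55. The carbon frame shifts in the same step, with a C4-C6 bond order of 1.32 and a C6-C5 bond order of 1.23.

What happens to the charge on the atoms involved? Boron shows a charge of 0.36 e on B2 at the reactant end of the path and a charge of 0.19 e on B2 at the transition state, and the carbon it leaves shows a charge of -0.38 e on C4 at the reactant end of the path and a charge of -0.30 e on C4 at the transition state.

And what does the motion across the saddle consist of? B2-C5 makes up 36% of the stretching of the two forming and breaking bonds in the imaginary mode, and B2-C4 makes up 64% of the stretching of the two forming and breaking bonds in the imaginary mode.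

The position of the transition state needs bond orders set against their end values. B2-C5 stands at 64% of its change in bond order at the transition state, and B2-C4 stands at 45% of its change in bond order. B2-C5 is further along than B2-C4 at the transition state. The two forming and breaking bonds have made 54% of their change in bond order on average at the transition state. The blind forecast that the transition state would be central holds: the transition state is central.

How high is the climb? The terms have to be fixed beforehand: what follows is electronic energy with zero-point energy at ωB97M-V/def2-TZVP on geometries from B3LYP-D3(BJ)/def2-SVP in the gas phase wherever nothing else is named, with each barrier counted from the minimum at the reactant end of the path. Does the surrounding medium matter? Going from the gas phase to the SMD (solvation model based on density) continuum model of acetonitrile at B3LYP-D3(BJ)/def2-SVP, in electronic energy, moves the barrier, counted from the reactant at its lowest located minimum, by 0.1 kcal/mol, which counts as about the same. Going from the gas phase to the SMD (solvation model based on density) continuum model of toluene at B3LYP-D3(BJ)/def2-SVP, in electronic energy, moves the barrier, counted from the reactant at its lowest located minimum, by 0.1 kcal/mol, which counts as about the same. And how much rests on the choice of method? With the saddle point and the minima on both sides kept as optimised at B3LYP-D3(BJ)/def2-SVP, the barrier in electronic energy with zero-point energy above the minimum at the reactant end of the path in the gas phase comes to 14.4 kcal/mol at B3LYP-D3(BJ)/def2-SVP, 14.7 kcal/mol at B3LYP-D3(BJ)/6-31G(d), 16.8 kcal/mol at B3LYP-D3(BJ)/def2-TZVP, 10.7 kcal/mol at PBE0-D3(BJ)/def2-TZVP and 12.2 kcal/mol at ωB97M-V/def2-TZVP. The blind forecast of 17.0 kcal/mol for the barrier in electronic energy with zero-point energy above the minimum at the reactant end of the path at ωB97M-V/def2-TZVP//B3LYP-D3(BJ)/def2-SVP in the gas phase came out 4.8 kcal/mol too high.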